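The bonds to be made and broken in `CC(=O)[N:3]=[S@@:1](C1CC1)[CH2:5][C:4](C)=[CH2:9]>>CC(=O)[N:3]([CH2:9][C:4](C)=[CH2:5])[S:1]C1CC1` are C9-N3, which forms, and C5-S1, which breaks. As drawn, from left to right, this step is a [2,3] rearrangement of an allyl sulfilimine to an N-allyl sulfenamide. In the reactant `[CH2:9]=[C:4](C)[CH2:5][S@@:1](=[N:3]C(C)=O)C1CC1`, sulfur S1 carries a cyclopropyl ring, the methylene carbon C5 and, through a drawn double bond, nitrogen N3, and it is drawn as a stereocentre. N3 bears an acetyl group. C5 is bonded to C4, which carries a methyl group and a drawn double bond to the terminal methylene carbon C9. Within this carbon chain, C9-C4 drops to a single bond and C4-C5 rises to a double bond. What is new in the product `[CH2:5]=[C:4](C)[CH2:9][N:3]([S:1]C1CC1)C(C)=O` is a nitrogen N3 that bears the acetyl group, S1 and the methylene carbon C9, a sulfur S1 left with N3 and the cyclopropyl ring, its link to nitrogen now drawn single, and a terminal methylene carbon C5. The stereocentre drawn at S1 is gone. Geometries from B3LYP-D3(BJ)/def2-SVP; on them electronic energies in the gas phase, barriers from the reactant at its lowest located minimum. At M06-2X/def2-TZVP this step's barrier is 24.1 kcal/mol, at ωB97M-V/def2-TZVP 25.5 kcal/mol: a move by +1.4 kcal/mol. Its class, 70 steps computed alike, has a median of +1.3 kcal/mol for that change, with eight of ten from +0.8 kcal/mol to +1.7 kcal/mol: this step lies inside that span. An estimate for a next step of the class computed alike: its barrier at M06-2X/def2-TZVP and the class's median on top, 0.5 kcal/mol either way, for the barrier at ωB97M-V/def2-TZVP; eight of ten or more of the counted steps bear that out. Left as it stands, this step's 24.1 kcal/mol at M06-2X/def2-TZVP lies 1.4 kcal/mol from its barrier at ωB97M-V/def2-TZVP; with the median added the sum reads 25.4 kcal/mol and misses by 0.1 kcal/mol: within the allowance. This step belongs to the 70 steps counted.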